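`CC(C)/[CH:4]=[S+:3]/[O-:9].C[C:7]#[CH:8]`

Let us begin at the board with what stays the same in both reactions. One partner is always `CC(C)/[CH:4]=[S+:3]/[O-:9]`: C4 is double-bonded to a positively charged S3, and S3 carries a negatively charged O9. The other partner always has a triple bond between C7 and C8, with a hydrogen on C8. We draw the two reactions side by side, `CC(C)/[CH:4]=[S+:3]/[O-:9].C[C:7]#[CH:8]>>CC(C)[C@H:4]1[S:3][O:9][C:7](C)=[CH:8]1` and `CC(C)/[CH:4]=[S+:3]/[O-:9].CCO[C:7]#[CH:8]>>CCO[C:7]1=[CH:8][C@H:4](C(C)C)[S:3][O:9]1`. In both, C4-C8 forms and O9-C7 forms, C4-S3 drops to a single bond, and a ring of five atoms closes, with the triple bond ending up double.

What we change is the group on C7: methyl in one member, ethoxy in the other. That group sits directly on an atom that gains a bond. What does the swap do to the barrier? How long is each new bond at the transition state?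

For the energies, what follows is electronic energy at ωB97M-V/def2-TZVP on geometries from B3LYP-D3(BJ)/def2-SVP in the gas phase, with each barrier counted from the separated molecules, wherever nothing else is named. In the calculation, going from the methyl member to the ethoxy member lowers the barrier in electronic energy above the separated molecules at ωB97M-V/def2-TZVP//B3LYP-D3(BJ)/def2-SVP in the gas phase by 2.8 kcal/mol, from 20.9 kcal/mol to 18.1 kcal/mol.

Now we look at the two transition states. O9-C7 is the new bond on the carbon that carries the group, and we take it up right away. In the optimised structures, O9-C7 at the transition state of the methyl member, 2.31 Å, is shorter than that bond at the transition state of the ethoxy member, 2.56 Å. Then we move to C4-C8, at the other end of the triple bond. The methyl member has a C4-C8 distance of 2.13 Å at the transition state of the methyl member, and the ethoxy member has a C4-C8 distance of 2.10 Å at the transition state of the ethoxy member.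

How far have the two new bonds come? We need a measure here: by bond order is meant the Wiberg bond order in the IAO basis, at B3LYP-D3(BJ)/def2-SVP. Computed side by side, the mean share of their change in bond order that the two forming bonds have made at the transition state of the methyl member, 30%, and that at the transition state of the ethoxy member, 27%, are about the same. Within the ethoxy member, at the transition state of the ethoxy member, O9-C7 is less advanced than C4-C8. And how evenly do the two bonds change? Here the synchronicity at the transition state of the ethoxy member, 0.60, is smaller than that at the transition state of the methyl member, 0.74. Along the path as a whole, the transition state is early in both members.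

At the end of the step, with the ring closed, the reaction energy in electronic energy between the separate, relaxed molecules of the two sides at ωB97M-V/def2-TZVP//B3LYP-D3(BJ)/def2-SVP in the gas phase for the ethoxy member, -63.9 kcal/mol, is lower than that for the methyl member, -54.2 kcal/mol. For a second reading of the barriers, the barrier in electronic energy above the separated molecules at B3LYP-D3(BJ)/def2-SVP in the gas phase for the methyl member, 10.7 kcal/mol, is higher than that for the ethoxy member, 6.3 kcal/mol.

Does the O9-C7 distance at the transition state go along with the barrier here?

In this pair the lower barrier in electronic energy above the separated molecules at ωB97M-V/def2-TZVP//B3LYP-D3(BJ)/def2-SVP in the gas phase goes with the longer O9-C7 distance at the transition state.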